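A: The bonds, on the step as drawn: `CC(C)(C)/[CH:7]=[CH:6]/C(=[OH+])/[CH:5]=[CH:4]/C>>CC(C)(C)[C@H:7]1[C@H:4](C)[CH+:5]C(O)=[CH:6]1`. C4-C7 forms, and it is the one new sigma bond. C4-C5 drops to a single bond, C6-C7 drops to a single bond, the protonated C=O drops to a single bond, and the bond from the carbonyl carbon to C6 rises to a double bond. The formal positive charge stands on the oxygen in the reactant and on C5 in the product. The product is a five-membered ring.

A: The step drawn here, read from left to right, is a Nazarov cyclisation.

B: How high is the saddle point of this step? And does one number state it, or do several numbers stand for the same point?

A: We need a convention before any energy: unless something else is named, an energy here is an electronic energy at ωB97M-V/def2-TZVP on geometries from B3LYP-D3(BJ)/def2-SVP in the gas phase, and a barrier is counted from the reactant at its lowest located minimum. Here the calculation finds a barrier of 22.4 kcal/mol in electronic energy above the reactant at its lowest located minimum at ωB97M-V/def2-TZVP//B3LYP-D3(BJ)/def2-SVP in the gas phase.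

B: That is the bare electronic energy. What comes with the next kind?

A: With zero-point energy the saddle point stands at a barrier of 21.8 kcal/mol in electronic energy with zero-point energy above the reactant at its lowest located minimum at ωB97M-V/def2-TZVP//B3LYP-D3(BJ)/def2-SVP in the gas phase.

B: And the enthalpy?

A: The enthalpy of activation is the difference in enthalpy between the saddle point and the reactant, the heat taken up in reaching the saddle point at constant pressure. The step carries a barrier of 21.0 kcal/mol in enthalpy above the reactant at its lowest located minimum at ωB97M-V/def2-TZVP//B3LYP-D3(BJ)/def2-SVP in the gas phase.

B: Free energy next, with the harmonic treatment of every mode.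

A: That treatment brings a barrier of 23.6 kcal/mol in free energy (harmonic, 1 atm) above the reactant at its lowest located minimum at ωB97M-V/def2-TZVP//B3LYP-D3(BJ)/def2-SVP in the gas phase.

B: And the low modes?

A: Treated after Grimme, they bring a barrier of 23.0 kcal/mol in free energy (low modes after Grimme, 1 atm) above the reactant at its lowest located minimum at ωB97M-V/def2-TZVP//B3LYP-D3(BJ)/def2-SVP in the gas phase.

B: What of the standard state?

A: On the other standard state, the harmonic treatment has a barrier of 23.6 kcal/mol in free energy (harmonic, 1 M) above the reactant at its lowest located minimum at ωB97M-V/def2-TZVP//B3LYP-D3(BJ)/def2-SVP in the gas phase. The Grimme treatment has a barrier of 23.0 kcal/mol in free energy (low modes after Grimme, 1 M) above the reactant at its lowest located minimum at ωB97M-V/def2-TZVP//B3LYP-D3(BJ)/def2-SVP in the gas phase.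

B: One molecule goes in here, so there is no pair of partners to separate. All of these count from the reactant at its lowest located minimum. Is there another starting point?

A: The path has its own reactant end, and that zero carries a barrier of 21.4 kcal/mol in electronic energy above the minimum at the reactant end of the path at ωB97M-V/def2-TZVP//B3LYP-D3(BJ)/def2-SVP in the gas phase.

B: Where does the step lead?

A: The step has a reaction energy in electronic energy between the minima at the two ends of the path at ωB97M-V/def2-TZVP//B3LYP-D3(BJ)/def2-SVP in the gas phase that comes to 8.6 kcal/mol. The calculation shows a reaction energy in electronic energy between the minima at the two ends of the path at B3LYP-D3(BJ)/def2-SVP in the gas phase that comes to 11.2 kcal/mol.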